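`C[C:7](CC#N)=[CH2:3].Fc1cc(F)cc([C:5](=[O:2])[O:6][OH:4])c1`

I look at the alkene first. C7 carries a methyl group and a cyanomethyl group. C3 is a plain methylene end. Now the other partner. O4 holds H4 and is bonded to O6. O6 is bonded to C5, and C5 carries the carbonyl oxygen O2 and an aryl ring with two fluorine atoms. Here is the step as drawn: `C[C:7](CC#N)=[CH2:3].Fc1cc(F)cc([C:5](=[O:2])[O:6][OH:4])c1>>C[C@:7]1(CC#N)[CH2:3][O:4]1.Fc1cc(F)cc([C:5]([OH:2])=[O:6])c1`

The step drawn here, read from left to right, is an epoxidation of an alkene by a peracid (the Prilezhaev reaction).

I list the bonds that must change. C3-O4, C7-O4 and H4-O2 form. O4-H4 and O4-O6 break. So O4 moves over to the alkene carbons, and H4 moves over to O2. That much I can commit to from the drawing.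

Now the expectations from the structures. The forecaster reasoned that one cyclic transition state would couple all five bond changes, so the path should run in one stage. The forecaster thought the cyano group would withdraw inductively from the double bond and push the barrier up. It expected the two fluorine atoms to make the peracid more electrophilic and pull the barrier down. From the two the forecaster expected one net value for the barrier. The forecaster expected H4-O2 to form largely once O4-O6 had begun to break, so C3-O4 should change first. The forecaster reasoned that the weak oxygen-oxygen bond and a strongly exothermic step should give an early transition state.

I fix my terms before I go on. By bond order is meant the Wiberg bond order in the IAO basis. What follows is electronic energy at B3LYP-D3(BJ)/def2-SVP in the gas phase, with each barrier counted from the complex of the two partners, wherever nothing else is named.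

I start by watching O4 and its neighbours. At 1% of the stretch of the path in which the bonds change, the electronic energy at B3LYP-D3(BJ)/def2-SVP in the gas phase is 9.0 kcal/mol above the complex of the two partners, with C3-O4 at 2.47 Å (bond order 0.05), C7-O4 at 2.42 Å (0.05), H4-O2 at 1.73 Å (0.10), O4-H4 at 0.99 Å (0.75), O4-O6 at 1.48 Å (0.91).

Where does the transition state lie? The transition state lies at 39% of the stretch of the path in which the bonds change. And C3 against C7 at that point? At the transition state, C3-O4 and C7-O4 are about equally far along. I also compare O4-O6 with H4-O2 there. At the transition state, O4-O6 is further along than H4-O2. The blind forecast that the transition state would be early holds: judged by how far the bond changes have come at the transition state, 27% on average (under 40% early, over 60% late), the transition state is early; the per cent of the stretch says where it lies on the way, which is another measure.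

How high is the saddle? The calculation has a barrier that comes to 26.8 kcal/mol in electronic energy above the complex of the two partners at ωB97M-V/def2-TZVP//B3LYP-D3(BJ)/def2-SVP in the gas phase. Beside it stands a barrier that comes to 18.4 kcal/mol in electronic energy above the complex of the two partners at B3LYP-D3(BJ)/def2-SVP in the gas phase. The blind forecast of 13.0 kcal/mol for the barrier in electronic energy above the complex of the two partners at B3LYP-D3(BJ)/def2-SVP in the gas phase lies 5.4 kcal/mol under the calculated value.

Do the bonds change together or one after the other? Along the path O4-O6 changes before H4-O2. The two bonds to H4 come next: along the path H4-O2 and O4-H4 change together. I pin this down with two bonds. C3-O4 has made half of its change by 53% of the stretch of the path in which the bonds change, and H4-O2 has made half of its change by 81% of that stretch. For the sequence of these two, the blind forecast that C3-O4 would change before H4-O2 along the path holds: along the path H4-O2 lags behind C3-O4. The forecast that the path would run in one stage holds: the path runs in one stage.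

I turn now to H4, which stands between O4 and O2. At 77% of the stretch of the path in which the bonds change, the electronic energy at B3LYP-D3(BJ)/def2-SVP in the gas phase is 1.4 kcal/mol above the complex of the two partners, with C3-O4 at 1.72 Å (bond order 0.74), C7-O4 at 1.75 Å (0.65), H4-O2 at 1.41 Å (0.33), O4-H4 at 1.15 Å (0.52), O4-O6 at 2.16 Å (0.11).

The path goes on beyond the point at 77% of that stretch: the energy there is still 59.2 kcal/mol above the minimum at the product end of the path. The calculation gives a reaction energy of -57.8 kcal/mol in electronic energy between the minima at the two ends of the path at B3LYP-D3(BJ)/def2-SVP in the gas phase.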